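Take the step as it is drawn, `C[C:6]1=[CH:9][CH:3]=[CH:5][C@@H:4]1[SiH3:7]>>C[C:6]1=[CH:4][C@@H:5]([SiH3:7])[CH:3]=[CH:9]1`, and look at what sits on the reacting atoms. What does C4 carry? It carries the silyl group, through Si7, and one hydrogen. In the reactant, C4 is the one ring atom with no double bond to it, and its two ring neighbours are C5 and C6. What sits on those neighbours? C6 carries a methyl group, and C5 carries one hydrogen. C3 and C9, further round the ring, carry one hydrogen each.

Now read the product the same way. The ring has five carbon atoms, as it had in the reactant, and the methyl group is still on C6. The silyl group now stands on C5, beside one hydrogen, and C5 has become the ring atom with no double bond to it. The ring neighbours of C5 are C3 and C4, each with one hydrogen. C4 now lies between the carbon that bears the silyl group and the carbon that bears the methyl group.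

As drawn, from left to right, this step is a [1,5]-sigmatropic shift of a silyl group around a cyclopentadiene ring.

Which bonds must change to turn the one drawing into the other? Start at silicon. Si7-C4 breaks and Si7-C5 forms, and C4 and C5 are ring neighbours in both structures, so the silyl group ends up on the adjacent ring atom. And what becomes of the two double bonds of the reactant? C9-C6 drops to a single bond, and C5-C3 drops to a single bond. Where do the new double bonds appear? C4-C6 rises to a double bond, and C3-C9 rises to a double bond. Count them up: one bond forms, one bond breaks, and four ring bonds change their order, all in this one step. Reactant and product hold the same atoms, and each has one silyl group and one methyl group on a ring of five carbon atoms.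

How far a bond has come means the share that it has made of its change in Wiberg bond order between the path's two ends; energies are electronic, at B3LYP-D3(BJ)/def2-SVP, in the gas phase, counted from the minimum at the reactant end of the path. This step's barrier is 14.9 kcal/mol and its reaction energy +0.1 kcal/mol. The saddle point has Si7-C5 at 2.14 Å (bond order 0.44) and Si7-C4 at 2.14 Å (bond order 0.43). 50%: so far, on the mean, the two forming and breaking bonds have come at the saddle point; over 152 steps of the class, computed alike, the median is 51%, and the middle eight tenths run from 49% to 54%: this step lies at the lower edge of that span, within a point of its end. Of these steps the half with a reaction energy of +1.4 kcal/mol or under has its saddle points at a median of 50%, the other half at 52%: in this class the bonds have come less far at the saddle points of the steps with the lower reaction energies; this step is of the half with the lower reaction energies. Three classes computed alike, in the order of their median reaction energies, each with that median and with the median of how far the bonds have come at its saddle points: an intramolecular Diels-Alder reaction, 166 steps: -36.3 kcal/mol, 35%; a 6 pi electrocyclic ring closure, 174 steps: -22.7 kcal/mol, 40%; this step's class, 152 steps: +1.4 kcal/mol, 51%. Within 3 points of the median of this step's class: there lie eight of ten or more of its steps, and so much a next step of the class has to allow for; less far the lower that next step's reaction energy.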